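All right, we begin at the reactant end of the path, with two separate molecules on the board and every bond as drawn. Here is the whole step: `C[C:7]#[N+:1][CH2-:9].CS[C:6]#[CH:5]>>CS[C:6]1=[CH:5][C:7](C)=[N:1][CH2:9]1`. The step drawn here, read from left to right, is a 1,3-dipolar cycloaddition of a nitrile ylide to an alkyne.

Take the molecule on the left, `C[C:7]#[N+:1][CH2-:9]`. C7 carries a methyl group and stands in a triple bond to N1, which bears the formal positive charge. N1 is joined to C9, a methylene end with the formal negative charge. The other molecule, `CS[C:6]#[CH:5]`, is the alkyne: C6 carries a sulfur atom with a methyl group on it, C5 carries a hydrogen, and C5-C6 is drawn as a triple bond.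

Now read the right-hand side, `CS[C:6]1=[CH:5][C:7](C)=[N:1][CH2:9]1`. Two bonds form there, C7-C5 and C9-C6, and C5-C6 is drawn as a double bond, as is C7-N1. C9 is bonded to N1 and to C6. C5 keeps its hydrogen, C7 keeps its methyl group, and the sulfur stays on C6. Count the ring of the product as drawn: five atoms, four of them carbon and one nitrogen.

Two conventions, so that you read every number alike. Unless something else is named, an energy here is an electronic energy at B3LYP-D3(BJ)/def2-SVP in the gas phase and a barrier is counted from the complex of the two partners. Also, by bond order is meant the Wiberg bond order in the IAO basis.

Keep your eye on the two pairs of atoms that the new bonds join: C7 with C5, and C9 with C6. How far apart do C7 and C5 stand at our opening point, and C9 and C6? 1% into the stretch of the path in which the bonds change, the electronic energy at B3LYP-D3(BJ)/def2-SVP in the gas phase stands at 3.6 kcal/mol above the complex of the two partners; C7-C5 is 2.66 Å long (bond order 0.08), C9-C6 is 2.96 Å long (0.05).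

Where does the transition state lie? The transition state is reached at 26% of the stretch of the path in which the bonds change. Judged by how far the bond changes have come at the transition state, 16% on average (under 40% early, over 60% late), the transition state is early; the per cent of the stretch says where it lies on the way, which is another measure. How high does it stand? The calculation gives a 5.6 kcal/mol barrier in electronic energy above the complex of the two partners at B3LYP-D3(BJ)/def2-SVP in the gas phase. Right beside that goes a 7.5 kcal/mol barrier in electronic energy above the complex of the two partners at ωB97M-V/def2-TZVP//B3LYP-D3(BJ)/def2-SVP in the gas phase. Along the path the bonds change in one stage.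

How long are C7-C5 and C9-C6 at our next point, and what bond orders do they carry? 73% into the stretch of the path in which the bonds change, the electronic energy at B3LYP-D3(BJ)/def2-SVP in the gas phase stands at 31.8 kcal/mol below the complex of the two partners; C7-C5 is 1.82 Å long (bond order 0.85), C9-C6 is 2.04 Å long (0.73). From the point at 73% of that stretch the energy has 61.8 kcal/mol yet to fall to the minimum at the product end of the path. Over the step as a whole you have a -93.6 kcal/mol reaction energy in electronic energy between the minima at the two ends of the path at B3LYP-D3(BJ)/def2-SVP in the gas phase.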